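`[H]/N=C1/[C@@H]2C[CH2:6][C@@H:8]2[O:5]1`

Two four-membered rings share one carbon-carbon bond in this starting material, one all carbon and one holding the oxygen O5, and the ring with the oxygen carries an imine on the carbon next to O5: `[H]/N=C1/[C@@H]2C[CH2:6][C@@H:8]2[O:5]1>>[H]/N=C1/[C@H](C[CH3:6])[C-:8]=[O+:5]1`. What changes in this step is this: a carbon-hydrogen bond forms, a carbon-carbon bond breaks, a carbon-hydrogen bond breaks and a carbon-oxygen single bond becomes a double bond; the class of this step holds steps that start from one molecule, taken from two public data sets and computed anew, that share one pattern of such changes with it. For the class it counts which bonds change and which of them share an atom, nothing else in the molecule; no member has more than 10 non-hydrogen atoms.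

O5 is bonded to C8 and to the imine carbon, which has a double bond to a nitrogen bearing one hydrogen. C8 is a ring-fusion carbon: it bears O5, C6, the hydrogen H8 and the other ring-fusion carbon, a methine standing next to the imine carbon. C6 is a methylene of the all-carbon ring, joined to C8 on one side and to a second methylene on the other. C8-C6 breaks, and the all-carbon ring opens. C8-H8 breaks and C6-H8 forms, with H8 passing from C8 to C6 in the same step. O5-C8 rises to a double bond. At the saddle point C6, H8 and C8 make up a ring of three reacting atoms, with O5 outside it. In the product the methine carries a new ethyl group ending in C6, now a methyl. C8 bears no hydrogen and a formal negative charge, and O5 bears a formal positive charge.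

B3LYP-D3(BJ)/def2-SVP for energies, geometries and harmonic frequencies alike, an ideal gas at 298.15 K and 1 atm; in this class one molecule passes through the saddle point, and barriers count from the minimum at the reactant end of the path. From electronic to Gibbs free energy a barrier adds three changes: zero-point energy, thermal enthalpy, and entropy times minus the temperature. In electronic energy the barrier is 71.8 kcal/mol, in free energy 67.6 kcal/mol: this step's correction comes to -4.2 kcal/mol. One molecule keeps its translation and nearly all its rotation: the entropy term alone comes to -0.4 kcal/mol. 199 steps counted for the class: a median correction of -4.2 kcal/mol, four in five between -6.1 kcal/mol and -3.2 kcal/mol; this step's correction lies inside that range. The rule to carry over: electronic barrier less 4.2 kcal/mol gives the barrier in free energy, within 1.9 kcal/mol for at least four in five counted steps. 71.8 kcal/mol less 4.2 kcal/mol leaves 67.6 kcal/mol; computed: 67.6 kcal/mol; the gap, 0.0 kcal/mol, lies inside the margin.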